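`CC(=O)OC[n:3]1[n:2][c:5](-c2ccccc2)[o:9][c:8]1=O`

Which bonds change between which atoms in this step, and what does each reacting atom bear at its end? A phenyl group sits on C5, an acetoxymethyl group sits on N3, and a carbonyl oxygen outside the ring sits on C8, as the reaction shows: `CC(=O)OC[n:3]1[n:2][c:5](-c2ccccc2)[o:9][c:8]1=O>>CC(=O)OC[N-:3][N+:2]#[C:5]c1ccccc1.O=[C:8]=[O:9]`. As drawn, from left to right, this step is a loss of carbon dioxide from a 1,3,4-oxadiazol-2(3H)-one to a nitrile imine.

The reactant holds one five-membered ring of two nitrogens, two carbons and one oxygen. Going round from N3, the ring atoms run N2, C5, O9, C8 and back to N3. N2 bears no substituent. C8 stands between O9 and N3 and also bears the carbonyl oxygen, which gives it three oxygen or nitrogen neighbours. The acetoxymethyl group is a methylene joined to N3 and to the oxygen of an acetate ester, and the bonds inside it stay as drawn, as does the bond from C5 to the phenyl group. Two bonds break: C5-O9 and N3-C8. These two ring bonds tie O9, C8 and the carbonyl oxygen to the rest of the ring, so that unit of three atoms leaves as carbon dioxide, where C8-O9 is a double bond and C8 bears the two oxygens alone. The other product is an open chain that keeps the nitrogen-nitrogen bond. In it C5-N2 is drawn as a triple bond, C5 bears the phenyl group and N2, N2 carries a formal positive charge, and N3 carries a formal negative charge beside the acetoxymethyl group.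

Electronic energies in the gas phase, barriers from the reactant at its lowest located minimum; both levels on geometries from B3LYP-D3(BJ)/def2-SVP. This step's barrier reads 51.8 kcal/mol at B3LYP/def2-SVP and 51.3 kcal/mol at B3LYP-D3(BJ)/def2-SVP, a move by -0.5 kcal/mol. For that change the class's median is +0.1 kcal/mol over 35 steps computed alike; eight of ten lie between -0.1 kcal/mol and +0.2 kcal/mol; this step lies under the lower end of that span. A small median move, +0.1 kcal/mol: on a next step of this class computed alike allow for 0.2 kcal/mol around the barrier at B3LYP/def2-SVP with the median added: so near the sum came to the barrier at B3LYP-D3(BJ)/def2-SVP in eight of ten or more of these steps. Tried on this step: 51.9 kcal/mol expected, 51.3 kcal/mol found at B3LYP-D3(BJ)/def2-SVP: off by 0.6 kcal/mol, outside the allowance.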